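What happens along the path when this sulfide meets this alkyl halide?

Let us begin with the drawing: `C[S:5]CC1CCC1.C[CH2:1][Br:2]>>C[S@+:5](CC1CCC1)[CH2:1]C.[Br-:2]`. On the left, S5 carries two groups, a methyl group and a cyclobutylmethyl group. C1 is a methylene carbon, and it bears a methyl group and Br2. On the right, S5 has three carbon groups and a positive charge, and Br2 stands alone as a bromide anion. Comparing the two sides, you can see what must change: S5-C1 forms and C1-Br2 breaks. The step drawn here, read from left to right, is a bimolecular alkylation of a sulfide by an alkyl halide to a sulfonium salt.

Now try what somebody would think with only these structures in hand. The forecaster reasoned that S5 would attack C1 from the side opposite Br2. It thought that the two bond changes would be coupled through the single carbon C1. The forecaster expected the two bonds to change together. It also expected the transition state to lie midway between the complex and the ion pair. The path should run in a single stage through one transition state, with no intermediate. The forecaster also estimated a barrier for a neutral sulfur attacking a primary carbon in a polar medium. Keep those expectations in mind as we walk the path.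

Two conventions are needed before any numbers. Unless something else is named, an energy here is an electronic energy at B3LYP-D3(BJ)/ma-def2-SVP (with p functions on hydrogen) in a conductor-like polarizable continuum model of acetonitrile, and a barrier is counted from the complex of the two partners; the geometries were optimised in that medium too. By bond order is meant the Wiberg bond order in the IAO basis.

The atoms to watch are S5, C1 and Br2: 5% into the stretch of the path in which the bonds change, the electronic energy at B3LYP-D3(BJ)/ma-def2-SVP (with p functions on hydrogen) in a conductor-like polarizable continuum model of acetonitrile stands at 5.6 kcal/mol above the complex of the two partners; S5-C1 is 2.96 Å long (bond order 0.05), C1-Br2 is 2.13 Å long (0.86).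

Where does the transition state lie? The transition state comes at 47% of the stretch of the path in which the bonds change. The blind forecast that the transition state would be central holds: judged by how far the bond changes have come at the transition state, 46% on average (under 40% early, over 60% late), the transition state is central; the per cent of the stretch says where it lies on the way, which is another measure.

How high does the path reach at that point? The calculation gives a 20.2 kcal/mol barrier in electronic energy above the complex of the two partners at ωB97M-V/def2-TZVP//B3LYP-D3(BJ)/ma-def2-SVP (with p functions on hydrogen) in a conductor-like polarizable continuum model of acetonitrile. Beside it stands a 14.5 kcal/mol barrier in electronic energy above the complex of the two partners at B3LYP-D3(BJ)/ma-def2-SVP (with p functions on hydrogen) in a conductor-like polarizable continuum model of acetonitrile. The blind forecast of 22.0 kcal/mol for the barrier in electronic energy above the complex of the two partners at B3LYP-D3(BJ)/ma-def2-SVP (with p functions on hydrogen) in a conductor-like polarizable continuum model of acetonitrile was 7.5 kcal/mol too high.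

Do S5-C1 and C1-Br2 change together or one after the other? The blind forecast that the two bonds would change together along the path is left without a verdict here.

On the shape of the path, the forecast that the path would run in one stage holds: the path runs in one stage.

Back to S5-C1 and C1-Br2, then: 96% into the stretch of the path in which the bonds change, the electronic energy at B3LYP-D3(BJ)/ma-def2-SVP (with p functions on hydrogen) in a conductor-like polarizable continuum model of acetonitrile stands at 0.3 kcal/mol above the complex of the two partners; S5-C1 is 1.99 Å long (bond order 0.87), C1-Br2 is 3.00 Å long (0.05).

At 96% of that stretch the path is not yet at its end: the energy there lies 12.5 kcal/mol above the minimum at the product end of the path. The calculation finds a reaction energy of -12.2 kcal/mol in electronic energy between the minima at the two ends of the path at B3LYP-D3(BJ)/ma-def2-SVP (with p functions on hydrogen) in a conductor-like polarizable continuum model of acetonitrile.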